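The forecaster had the drawn structures and the bonds that change, and it had no number from the calculation. The step as drawn is `C[SiH:7](C)[C:8](c1ccoc1)=[O:6]>>C[SiH:7](C)[O:6][C:8]c1ccoc1`. The step drawn here, read from left to right, is a 1,2-shift of silicon from carbon to oxygen in an acylsilane. In the reactant, Si7 carries two methyl groups and one hydrogen and is bonded to C8, which also bears the furan ring and a double bond to O6. The Si7-C8 bond breaks, the Si7-O6 bond forms, and C8-O6 drops to a single bond. In the product, C8 is bonded to O6 and the furan ring.

The forecaster pictured silicon bridging C8 and O6 in a three-membered arrangement. The forecaster reasoned that the affinity of silicon for oxygen would favour the new bond. The forecaster argued that the singlet carbene at the product end would be costly and would make the step uphill. The forecaster expected the furan ring and the oxygen substituent to donate into the empty orbital at the carbene carbon, and it reasoned that this would lower the barrier somewhat. The forecaster judged the height of the barrier from that balance. The forecaster expected a late transition state because it reasoned that the step would be uphill. The forecaster thought that the Si7-C8 bond would be well stretched at that point, and it thought that the Si7-O6 bond would already be fairly short.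

For the energies, the setting, unless another is named: electronic energy, ωB97M-V/def2-TZVP//B3LYP-D3(BJ)/def2-SVP, the gas phase, with a barrier measured from the minimum at the reactant end of the path. The calculation gives a 28.9 kcal/mol barrier above the minimum at the reactant end of the path, in electronic energy at ωB97M-V/def2-TZVP//B3LYP-D3(BJ)/def2-SVP in the gas phase. The blind forecast of 29.0 kcal/mol for the barrier in electronic energy above the minimum at the reactant end of the path at ωB97M-V/def2-TZVP//B3LYP-D3(BJ)/def2-SVP in the gas phase lies 0.1 kcal/mol over the calculated value and counts as a hit. The step also comes with a 23.5 kcal/mol reaction energy between the minima at the two ends of the path, in electronic energy at ωB97M-V/def2-TZVP//B3LYP-D3(BJ)/def2-SVP in the gas phase.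

The geometry begins with the breaking bond, and the optimised reactant has Si7-C8 at 1.94 Å at the reactant end of the path. The optimised structure at the transition state has Si7-C8 at 2.04 Å at the transition state. The forecast of 2.15 Å for Si7-C8 is 0.11 Å longer than the calculated value and counts as a hit. The forming bond appears in the same structure, with Si7-O6 at 1.85 Å. The forecast of 1.90 Å for Si7-O6 is 0.05 Å longer than the calculated value and counts as a hit. The other minimum of the path has Si7-O6 at 1.73 Å at the product end of the path.

Bond orders and charges come next, and the bond orders are of Wiberg's kind, in the IAO basis and the charges are IAO charges, at B3LYP-D3(BJ)/def2-SVP. The transition state carries Si7-O6 with a bond order of 0.42 at the transition state, Si7-C8 with a bond order of 0.50 and C8-O6 with a bond order of 1.52. On silicon, the path goes from Si7 with a charge of 0.89 e at the reactant end of the path to Si7 with a charge of 1.10 e at the transition state. The carbonyl carbon goes from C8 with a charge of 0.11 e at the reactant end of the path to C8 with a charge of 0.02 e at the transition state. The oxygen goes from O6 with a charge of -0.42 e at the reactant end of the path to O6 with a charge of -0.49 e at the transition state. For the two bonds drawn as changing, Si7-O6 stands at 59% of its change in bond order, and Si7-C8 stands at 44% of its change in bond order. At the transition state, Si7-O6 is further along than Si7-C8. On average the two forming and breaking bonds stand at 51% of their change in bond order at the transition state. On the position of the transition state along the path: the blind forecast that the transition state would be late does not hold: this is a central transition state.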